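Start with the two partners as drawn. The sulfine `CC(C)/[CH:5]=[S+:4]/[O-:6]` carries an isopropyl group and a hydrogen on C5. C5 is doubly bonded to S4, and S4 holds O6, with a formal positive charge on sulfur and a formal negative charge on oxygen. The alkyne `C[C:2]#[C:8]CO` has a methyl group on C2 and a hydroxymethyl group on C8, and those two carbons share a triple bond.

C5 and O6 are the two ends of the sulfine that take up new bonds, and C2 and C8 are the two ends of the alkyne. Each end of one partner can pair with either end of the other, so two pairings exist, and each closes a five-membered ring of C5, S4, O6 and the two alkyne carbons.

Path 2 joins C5 to C8 and O6 to C2: `CC(C)/[CH:5]=[S+:4]/[O-:6].C[C:2]#[C:8]CO>>CC(C)[C@@H:5]1[S:4][O:6][C:2](C)=[C:8]1CO`. Path 2: this sulfine has two forms, and this step starts from the one with the larger group on carbon across from the oxygen; its barrier and reaction energy count from that form alone. Path 1 joins C5 to C2 and O6 to C8: `CC(C)/[CH:5]=[S+:4]/[O-:6].C[C:2]#[C:8]CO>>CC(C)[C@@H:5]1[S:4][O:6][C:8](CO)=[C:2]1C`. Path 1: this sulfine has two forms, and this step starts from the one with the larger group on carbon across from the oxygen; its barrier and reaction energy count from that form alone.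

In the ring `C[C:2]1=[C:8](CO)[C@H:5](C(C)C)[S:4][O:6]1` the methyl group stands on the carbon bonded to O6 and the hydroxymethyl group on the carbon bonded to C5. In the ring `C[C:2]1=[C:8](CO)[O:6][S:4][C@H:5]1C(C)C` these two groups stand the other way round. In both rings C5-S4 drops to a single bond, and the triple bond between C2 and C8 is drawn as a double bond.

Three questions stand open. What do the two new bonds measure at each transition state? How high is each barrier, and which path has the lower one? What sets the two transition states apart?

Take path 2. Its transition state holds the reacting atoms in a ring of five atoms, with 2.23 Å for C5-C8 and 2.19 Å for O6-C2 at the transition state of path 2. Bond orders are Wiberg bond orders in the IAO basis, at B3LYP-D3(BJ)/def2-SVP. On that measure, on average the two forming bonds stand at 30% of their change in bond order at the transition state of path 2.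

Path 1 has a ring of five reacting atoms at its transition state as well, and the optimised structure shows 2.13 Å for C5-C2 and 2.30 Å for O6-C8 at the transition state of path 1. For this structure, on average the two forming bonds stand at 31% of their change in bond order.

With both saddle points in hand, the height of each comes next. Unless the sentence names something else, read every energy as electronic energy at ωB97M-V/def2-TZVP on geometries from B3LYP-D3(BJ)/def2-SVP in the gas phase and every barrier as measured from the separated molecules. Going from path 2 to path 1 lowers the barrier in electronic energy above the separated molecules at ωB97M-V/def2-TZVP//B3LYP-D3(BJ)/def2-SVP in the gas phase by 2.2 kcal/mol, from 21.1 kcal/mol to 18.9 kcal/mol. On these two barriers, path 1 is favoured over path 2, of the paths computed.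

What separates the two transition states? As for where each stands along its path, the transition state is early in both paths. Set side by side, the mean share of their change in bond order that the two forming bonds have made at the transition state of path 2, 30%, and that at the transition state of path 1, 31%, are about the same. For the balance between the forming bonds, the synchronicity at the transition state of path 1, 0.74, is smaller than that at the transition state of path 2, 0.86.

The two rings differ in where the methyl and hydroxymethyl groups stand, and the energies of the two sides can be compared as well. Between them, the reaction energy in electronic energy between the separate, relaxed molecules of the two sides at ωB97M-V/def2-TZVP//B3LYP-D3(BJ)/def2-SVP in the gas phase on path 1, -53.2 kcal/mol, is higher than that on path 2, -55.1 kcal/mol.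

A closing look at the barriers repeats them on the method of the geometries, where the barrier in electronic energy above the separated molecules at B3LYP-D3(BJ)/def2-SVP in the gas phase on path 2, 10.7 kcal/mol, is higher than that on path 1, 6.0 kcal/mol.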